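Which bonds have to be made and broken between the labelled atoms of `Br[C:1]#[N+:2][O-:8].O=C1CCC[C:6](Cl)=[CH:5]1>>O=C1CCC[C@@:6]2(Cl)[C:1](Br)=[N:2][O:8][C@@H:5]12`?

The step drawn here, read from left to right, is a 1,3-dipolar cycloaddition of a nitrile oxide to an alkene.

C1-C6 and O8-C5 are the two new bonds on the product side. No bond breaks as drawn. C1-N2, a triple bond on the reactant side, drops to a double bond, and C6-C5, a double bond on the reactant side, drops to a single bond.

What is the first molecule on the reactant side? `[O-:8][N+:2]#[C:1]Br` is a nitrile oxide. C1 carries bromine, N2 carries the positive formal charge, and O8, bonded to N2, carries the negative one.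

And the second? `O=C1[CH:5]=[C:6](Cl)CCC1` is a six-membered ring ketone with one ring double bond. C6 carries chlorine and is bonded to a ring methylene group. C5 carries one hydrogen and is bonded to the carbonyl carbon. Three methylene groups link C6 to the carbonyl carbon along the far side of the ring.

What stands on the product side? `O=C1CCC[C@@:6]2(Cl)[C:1](Br)=[N:2][O:8][C@@H:5]12` is a single molecule with two rings and no formal charges. The six-membered ketone ring shares C5 and C6 with a new five-membered ring, whose atoms in order are C1, N2, O8, C5 and C6. C5 and C6 are drawn as stereocentres.

The geometries come from B3LYP-D3(BJ)/def2-SVP and stay the same at both levels; the energies are electronic, in the gas phase; a reaction energy is the difference between the separate, relaxed molecules of the two sides.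

The reaction energy of this step is -30.6 kcal/mol at B3LYP/def2-SVP, -39.9 kcal/mol at B3LYP-D3(BJ)/def2-SVP; that is a shift of -9.3 kcal/mol.

In this class, with 1,539 steps counted, the same change of level shifts the reaction energy by -7.3 kcal/mol in the median, by -8.8 kcal/mol to -5.9 kcal/mol in eight of ten; among those counted, this step lies under that span.

With a further step of this class in hand, take 7.3 kcal/mol off the value at B3LYP/def2-SVP, and the result estimates its reaction energy at B3LYP-D3(BJ)/def2-SVP; the margin is 1.5 kcal/mol, as far as that span reaches from the median; such a margin covers the move from one level to the other and says nothing of the error left at the second.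

On this step: -30.6 kcal/mol less 7.3 kcal/mol gives -37.9 kcal/mol; the calculation at B3LYP-D3(BJ)/def2-SVP has -39.9 kcal/mol; 2.0 kcal/mol apart, outside the margin. B3LYP-D3(BJ)/def2-SVP puts this step's reaction energy too high: on the same geometries ωB97M-V/def2-TZVP gives -48.0 kcal/mol.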